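`C[C:6](O)([C:5](N)=[CH2:8])[NH2:9]`

The ring in which the bonds change has four atoms, C5, C6, C8 and N9, and they stand labelled in the reaction of the hydroxy member, `C[C:6](O)([C:5](N)=[CH2:8])[NH2:9]>>C[C:6]1(O)[CH2:8][C:5]1(N)[NH2:9]`. The amino group on N9 moves from C6 to C5: C6-N9 breaks and C5-N9 forms. C6-C8 forms as well, closing a three-membered ring of C5, C6 and C8, and C5-C8 drops to a single bond.

The amino member is the same reaction, `C[C:6](N)([C:5](N)=[CH2:8])[NH2:9]>>C[C:6]1(N)[CH2:8][C:5]1(N)[NH2:9]`. The one change is the group on C6: the hydroxy member carries a hydroxy group there, the amino member an amino group beside N9. C6 gains one bond and loses another, and the varied group sits directly on that atom. What does the swap do to the height of the barrier? Does it touch C6-N9 and C6-C8, the two bonds at its own carbon, or does it reach C5-N9, on the neighbouring carbon?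

For the energies that come next, energies are given in electronic energy at ωB97M-V/def2-TZVP//B3LYP-D3(BJ)/def2-SVP in the gas phase, unless something else is named, and a barrier is counted from the minimum at the reactant end of the path. From the amino member to the hydroxy member the barrier in electronic energy above the minimum at the reactant end of the path at ωB97M-V/def2-TZVP//B3LYP-D3(BJ)/def2-SVP in the gas phase goes up by 6.8 kcal/mol, from 70.2 kcal/mol to 77.0 kcal/mol.

Now the two transition states, bond by bond. For how far each bond has come, by bond order is meant the Wiberg bond order in the IAO basis, at B3LYP-D3(BJ)/def2-SVP. The transition state is central in both members. Start at C6, the carbon with the varied group. How do C6-C8 and C6-N9 compare between the two members, and how do the shares of change in all three bonds compare? The two members are about the same in the C6-C8 distance, the C6-N9 distance, the share of its change in bond order that C6-C8 has made, the share of its change in bond order that C5-N9 has made and the share of its change in bond order that C6-N9 has made, all at the transition state.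

Which bond has moved furthest within each member? At the transition state of the amino member, C6-N9 is further along than C5-N9, and C5-N9 is further along than C6-C8 at the transition state of the amino member. At the transition state of the hydroxy member, C6-N9 is further along than C5-N9, and at the transition state of the hydroxy member, C5-N9 is further along than C6-C8.

The distance of C5-N9 remains, on the carbon next to C6. The calculation has a C5-N9 distance of 1.77 Å at the transition state of the amino member and a C5-N9 distance of 1.74 Å at the transition state of the hydroxy member. Measured against the bond that breaks, C6-N9 at the transition state of the amino member, 2.34 Å, is longer than C5-N9, 1.77 Å, and C5-N9 at the transition state of the hydroxy member, 1.74 Å, is shorter than C6-N9, 2.31 Å.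

Where does each step end? The reaction energy in electronic energy between the minima at the two ends of the path at ωB97M-V/def2-TZVP//B3LYP-D3(BJ)/def2-SVP in the gas phase for the hydroxy member, 12.8 kcal/mol, is higher than that for the amino member, 10.5 kcal/mol.

One more pair of barriers closes the comparison. The calculation also has a 68.6 kcal/mol barrier in electronic energy above the minimum at the reactant end of the path at B3LYP-D3(BJ)/def2-SVP in the gas phase for the amino member. Beside it stands a 74.0 kcal/mol barrier in electronic energy above the minimum at the reactant end of the path at B3LYP-D3(BJ)/def2-SVP in the gas phase for the hydroxy member.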